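The question is how high the barrier to joining the azide `[N-:4]=[N+:7]=[N:9]c1cccc(C(F)(F)F)c1` and the alkyne `C[C:3]#[C:5]Br` into the triazole `Cc1c(Br)nnn1-c1cccc(C(F)(F)F)c1` stands at each of four levels of theory, all applied to one set of optimised structures.

In the azide, N9 carries a phenyl ring with a trifluoromethyl group in the meta position, and N4 is the terminal atom of the chain N9, N7, N4. In the alkyne, C3 carries a methyl group and C5 carries a bromine atom. Two bonds form, N9-C3 and N4-C5, and they close a five-membered ring of C3, N9, N7, N4 and C5. In the product, the methyl-bearing C3 is bonded to N9 with its phenyl ring, and the bromine-bearing C5 is bonded to N4.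

The saddle point and the minima on both sides were optimised at B3LYP-D3(BJ)/def2-SVP in the gas phase, and every other level here is a single point on those structures. Two questions are open. How high does the saddle point stand at the level of its geometry, and what does each other level give in its place?

Energies are given in electronic energy at B3LYP-D3(BJ)/def2-SVP in the gas phase, unless something else is named, and a barrier is counted from the separated molecules. The calculation places the saddle point of this step at a 15.8 kcal/mol barrier in electronic energy above the separated molecules at B3LYP-D3(BJ)/def2-SVP in the gas phase. For the whole step, from the two reactants to the triazole, it finds a reaction energy in electronic energy between the separate, relaxed molecules of the two sides at B3LYP-D3(BJ)/def2-SVP in the gas phase that comes to -72.2 kcal/mol.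

The opening change concerns the basis set alone. The single point at B3LYP-D3(BJ)/def2-TZVP yields an 18.6 kcal/mol barrier in electronic energy above the separated molecules at B3LYP-D3(BJ)/def2-TZVP//B3LYP-D3(BJ)/def2-SVP in the gas phase. The whole step comes out with a reaction energy in electronic energy between the separate, relaxed molecules of the two sides at B3LYP-D3(BJ)/def2-TZVP//B3LYP-D3(BJ)/def2-SVP in the gas phase that comes to -65.6 kcal/mol. What separates these two levels for the saddle point? Going from B3LYP-D3(BJ)/def2-SVP to B3LYP-D3(BJ)/def2-TZVP//B3LYP-D3(BJ)/def2-SVP, in electronic energy in the gas phase, raises the barrier, counted from the separated molecules, by 2.8 kcal/mol.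

Two levels remain, both with a different functional, and they are taken one basis set after the other. What does M06-2X/6-31G(d) give? This single point yields a 19.9 kcal/mol barrier in electronic energy above the separated molecules at M06-2X/6-31G(d)//B3LYP-D3(BJ)/def2-SVP in the gas phase, and the whole step comes out with a reaction energy in electronic energy between the separate, relaxed molecules of the two sides at M06-2X/6-31G(d)//B3LYP-D3(BJ)/def2-SVP in the gas phase that comes to -78.0 kcal/mol. Going from B3LYP-D3(BJ)/def2-SVP to M06-2X/6-31G(d)//B3LYP-D3(BJ)/def2-SVP, in electronic energy in the gas phase, raises the barrier, counted from the separated molecules, by 4.1 kcal/mol.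

The last single point, at M06-2X/def2-TZVP, yields a 24.5 kcal/mol barrier in electronic energy above the separated molecules at M06-2X/def2-TZVP//B3LYP-D3(BJ)/def2-SVP in the gas phase. For the whole step the calculation has a reaction energy in electronic energy between the separate, relaxed molecules of the two sides at M06-2X/def2-TZVP//B3LYP-D3(BJ)/def2-SVP in the gas phase that comes to -69.1 kcal/mol. Going from B3LYP-D3(BJ)/def2-SVP to M06-2X/def2-TZVP//B3LYP-D3(BJ)/def2-SVP, in electronic energy in the gas phase, raises the barrier, counted from the separated molecules, by 8.7 kcal/mol.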